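Student: How high is the barrier when `C=NCC` and `NOC=O` trade groups, and how does that number depend on the level that is asked?

Tutor: Start with what the drawings show. In `C=[N:2][CH2:5]C` the nitrogen N2 carries a double bond to a methylene end on one side and a single bond to C5 on the other. C5 is the methylene carbon of an ethyl group. In `N[O:4][CH:8]=O` the oxygen O4 sits between an amino nitrogen and the formyl carbon C8, which bears one hydrogen and a carbonyl oxygen.

Now look at the products, `C[CH2:5][O:4]N` and `C=[N:2][CH:8]=O`. The ethyl group has ended up on O4 and the formyl group on N2. Two bonds form and two break. N2-C8 forms and C5-O4 forms. C8-O4 breaks and C5-N2 breaks. It is a swap of partners, written whole as `C=[N:2][CH2:5]C.N[O:4][CH:8]=O>>C[CH2:5][O:4]N.C=[N:2][CH:8]=O`. At the saddle point the reacting atoms N2, C5, O4 and C8 form a ring of four atoms.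

The saddle point and the minima on both sides were optimised at one level, and every other level is a single point on those geometries. Before any energy, the convention: what follows is electronic energy at B3LYP-D3(BJ)/def2-SVP in the gas phase wherever nothing else is named, with each barrier counted from the separated molecules.

How high is the climb at the geometry's own level? For this swap the calculation finds a barrier in electronic energy above the separated molecules at B3LYP-D3(BJ)/def2-SVP in the gas phase that comes to 70.8 kcal/mol. The two sides of the step are separated by a reaction energy in electronic energy between the separate, relaxed molecules of the two sides at B3LYP-D3(BJ)/def2-SVP in the gas phase that comes to 13.1 kcal/mol.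

What is left when the dispersion term is taken away? That single point yields a barrier in electronic energy above the separated molecules at B3LYP/def2-SVP//B3LYP-D3(BJ)/def2-SVP in the gas phase that comes to 76.1 kcal/mol, beside a reaction energy in electronic energy between the separate, relaxed molecules of the two sides at B3LYP/def2-SVP//B3LYP-D3(BJ)/def2-SVP in the gas phase that comes to 12.7 kcal/mol. Seen from the other direction, at B3LYP-D3(BJ)/def2-SVP, in electronic energy, the D3(BJ) dispersion term lowers the barrier, counted from the separated molecules, by 5.4 kcal/mol.

And the remaining level? Here the same structures show a barrier in electronic energy above the separated molecules at ωB97M-V/def2-TZVP//B3LYP-D3(BJ)/def2-SVP in the gas phase that comes to 78.8 kcal/mol, and with it a reaction energy in electronic energy between the separate, relaxed molecules of the two sides at ωB97M-V/def2-TZVP//B3LYP-D3(BJ)/def2-SVP in the gas phase that comes to 12.8 kcal/mol. As for the shift, going from B3LYP-D3(BJ)/def2-SVP to ωB97M-V/def2-TZVP//B3LYP-D3(BJ)/def2-SVP, in electronic energy in the gas phase, raises the barrier, counted from the separated molecules, by 8.0 kcal/mol.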